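How much does it cost to open this small ring? Let us put the step on the board: `c1ccc([C:7]2=[N:3][C@H:1](c3ccoc3)[CH2:5]2)cc1>>c1ccc([C:7](/[N:3]=[CH:1]\c2ccoc2)=[CH2:5])cc1`. The step drawn here, read from left to right, is a four-electron ring opening of a 1-azetine.

On the left we have a ring of four atoms: C7, N3, C1 and C5. C7 carries the phenyl group and is joined to N3 by a double bond. C1 carries the furan ring and one hydrogen, and C5 is a methylene group. Reading across to the right, we see that C5-C1 breaks. C5-C7 rises to a double bond, N3-C1 rises to a double bond, and C7-N3 drops to a single bond. What we get is an open chain, with the phenyl group on C7 beside a methylene end and the furan ring still on C1.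

That leaves several questions for us. How long is C5-C1 at the transition state? How do the bonds around the ring stand there? Does charge gather at either end of the breaking bond? And how high is the climb?

We begin with the length of the breaking bond. The calculation gives C5-C1 at 1.57 Å at the reactant end of the path and C5-C1 at 2.16 Å at the transition state.

Now we turn to the bond orders. Bond orders are Wiberg bond orders in the IAO basis and charges are IAO charges, at B3LYP-D3(BJ)/def2-SVP. For the breaking bond we have C5-C1 with a bond order of 0.52 at the transition state, and C5-C1 has made 48% of its change in bond order. Around the ring we find C5-C7 with a bond order of 1.29, N3-C1 with a bond order of 1.30 and C7-N3 with a bond order of 1.51.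

Where does this point lie between reactant and product? The transition state is central.

What about the charge at the two ends? One end carries a charge of -0.29 e on C5 at the reactant end of the path and then a charge of -0.35 e on C5 at the transition state. The other carries a charge of 0.02 e on C1 at the reactant end of the path and then a charge of 0.06 e on C1 at the transition state.

Does the path stop at an intermediate on the way? The path has a single stage.

We come back to our opening question. What follows is enthalpy at ωB97M-V/def2-TZVP on geometries from B3LYP-D3(BJ)/def2-SVP in the gas phase wherever nothing else is named, with each barrier counted from the reactant at its lowest located minimum. The cost we asked about comes out as a 37.6 kcal/mol barrier in enthalpy above the reactant at its lowest located minimum at ωB97M-V/def2-TZVP//B3LYP-D3(BJ)/def2-SVP in the gas phase. The step ends with a reaction energy of 0.1 kcal/mol in enthalpy between the separate, relaxed molecules of the two sides at ωB97M-V/def2-TZVP//B3LYP-D3(BJ)/def2-SVP in the gas phase.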